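The alkene `N#CC[CH:1]=[CH2:2]` has two unlike ends. C1 carries one hydrogen and a methylene group, and that methylene group bears the cyano group, which is joined to neither alkene carbon. C2 is a methylene end with two hydrogens and no other substituent. In peracetic acid, `C[C:6](=[O:4])[O:10][OH:5]`, C6 bears a methyl group, the doubly bonded O4 and the singly bonded O10; O10 is linked to O5, and O5 carries H5. The atoms O4, C6, O10, O5 and H5 thus form an open chain, with a carbonyl oxygen at one end and a hydroxyl hydrogen at the other. The step as drawn is `N#CC[CH:1]=[CH2:2].C[C:6](=[O:4])[O:10][OH:5]>>N#CC[C@@H:1]1[CH2:2][O:5]1.C[C:6]([OH:4])=[O:10]`. The step drawn here, read from left to right, is an epoxidation of an alkene by a peracid (the Prilezhaev reaction).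

O5 is the atom that passes from the peracid to the alkene. On the alkene side, C2-O5 forms, C1-O5 forms, and C2-C1 drops to a single bond. On the peracid side, O5-O10 breaks and O5-H5 breaks, and O5 parts from both of its original partners. H5 passes to the carbonyl oxygen: H5-O4 forms, and C6-O4 drops to a single bond. O10 stays on C6, and O10-C6 rises to a double bond. The methyl group and the cyano group take part in none of these changes. The new ring in `N#CC[C@@H:1]1[CH2:2][O:5]1` is three-membered and consists of C1, C2 and O5; C1 keeps its hydrogen and its cyano-bearing methylene group and is drawn in one defined configuration, and C2 keeps its two hydrogens. The second product, `C[C:6]([OH:4])=[O:10]`, is acetic acid.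

Barriers from the separated molecules, in electronic energy, in the gas phase, on geometries optimised at B3LYP-D3(BJ)/def2-SVP. From M06-2X/def2-TZVP to ωB97M-V/def2-TZVP this step's barrier goes from 30.9 kcal/mol to 26.9 kcal/mol: by -4.0 kcal/mol. Among the 176 steps of its class computed alike the median move is -3.9 kcal/mol; between -4.4 kcal/mol and -3.1 kcal/mol lie eight of ten: this step lies inside that span. Add the class's median to a barrier at M06-2X/def2-TZVP: in eight of ten or more of these steps the sum lay within 0.8 kcal/mol of the barrier at ωB97M-V/def2-TZVP; on a next step of the class allow for as much. This step's own sum, 27.0 kcal/mol, misses its barrier at ωB97M-V/def2-TZVP by 0.1 kcal/mol: within the allowance; without the median added the miss is 4.0 kcal/mol; this step is one of the 176 steps counted.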